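Look at the structures with me, and start where the forecaster started. On seeing `C#CC[NH:7][CH:3]=O` go to `[H][H]` and `C#CC[N:7]=[C:3]=O`, the forecaster thought of a four-center loss of dihydrogen. The forecaster pictured the two hydrogens meeting side-on in a small ring. It reasoned that the two departing bonds would be only partly paid for by the developing pi bond between nitrogen and carbon. The propargyl group was expected to be a spectator, since the forecaster thought that a saturated carbon would cut it off from the reacting centers. The forecaster judged the polarity helpful, with the formyl hydrogen expected to act as the hydridic partner and the amide hydrogen as the protic one. Even so, the forecaster concluded that the geometry of the small ring should make the step very costly.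

What about the shape of the saddle point? The forecaster reasoned that the bond from carbon to hydrogen should be the weaker link and should stretch further than the bond from nitrogen to hydrogen. It reasoned that so high a barrier should go with a late transition state.

Now read the drawing yourself before any number comes. H3 sits on the formyl carbon C3, and H7 sits on the nitrogen N7. C3-H3 breaks. N7-H7 breaks. H3-H7 forms. The atoms C3, N7, H7 and H3 are the reacting atoms, and at the transition state they form a ring of four atoms. The alkyne and its methylene carbon appear unchanged on both sides of the arrow.

Where do the bonds begin? The optimised reactant has C3-H3 at 1.12 Å at the reactant end of the path and N7-H7 at 1.01 Å. How far has the formyl hydrogen moved at the top of the path? There the calculation finds C3-H3 at 1.51 Å at the transition state, and the forecast of 1.50 Å for C3-H3 came out 0.01 Å too short, which counts as a hit. Next to it the amide hydrogen stands with N7-H7 at 1.38 Å. On that distance, the forecast of 1.30 Å for N7-H7 came out 0.08 Å too short, which counts as a hit. The new bond between the two hydrogens shows H3-H7 at 1.00 Å, against H3-H7 at 0.76 Å at the product end of the path.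

Is this really a saddle point in which hydrogens move? The structure carries a single imaginary frequency of 1940i cm-1. You can ask which stretch carries that motion: of the stretching of the three forming and breaking bonds in the imaginary mode, H3-H7 makes up 45%, and of the stretching of the three forming and breaking bonds in the imaginary mode, N7-H7 makes up 40%.

How high is the climb? A word on conventions before the energy: barriers are counted from the minimum at the reactant end of the path; unless something else is named they are given in electronic energy, in the gas phase, at M06-2X/def2-TZVP//B3LYP-D3(BJ)/def2-SVP. With that settled, on the geometries optimised at B3LYP-D3(BJ)/def2-SVP, the saddle point's and those of the minima on both sides, the barrier in electronic energy above the minimum at the reactant end of the path in the gas phase comes to 82.8 kcal/mol at B3LYP-D3(BJ)/def2-SVP, 85.1 kcal/mol at ωB97M-V/def2-TZVP and 86.6 kcal/mol at M06-2X/def2-TZVP. As for the height, the blind forecast of 78.0 kcal/mol for the barrier in electronic energy above the minimum at the reactant end of the path at M06-2X/def2-TZVP//B3LYP-D3(BJ)/def2-SVP in the gas phase came out 8.6 kcal/mol too low. The other side of the path lies at a reaction energy of 25.9 kcal/mol in electronic energy between the minima at the two ends of the path at M06-2X/def2-TZVP//B3LYP-D3(BJ)/def2-SVP in the gas phase.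

One question remains: how far along is each bond at the top? You need a yardstick for that, and here by bond order is meant the Wiberg bond order in the IAO basis, by charge the IAO charge, at B3LYP-D3(BJ)/def2-SVP. Take the two breaking bonds: C3-H3 stands at 60% of its change in bond order at the transition state, and N7-H7 stands at 63% of its change in bond order. For the forming bond, H3-H7 stands at 36% of its change in bond order. The bond between C3 and N7 has a C3-N7 bond order of 1.53. Over the set, the three forming and breaking bonds have made 53% of their change in bond order on average. The blind forecast that the transition state would be late does not hold: the transition state is central.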